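`C[C@@](O)(CSc1cccc([S@OH25](F)(F)(F)(F)F)c1)C(=O)N(C[CH:4]=[CH2:1])c1c(C(F)(F)F)cc(C#N)c[c:2]1`

The bonds to name are C4-C2 and C1-C4, in the reaction `C[C@@](O)(CSc1cccc([S@OH25](F)(F)(F)(F)F)c1)C(=O)N(C[CH:4]=[CH2:1])c1c(C(F)(F)F)cc(C#N)c[c:2]1>>C[C@@](O)(CSc1cccc([S@OH25](F)(F)(F)(F)F)c1)C(=O)N1C[C@@H:4]([CH2:1])[c:2]2cc(C#N)cc(C(F)(F)F)c21`. C4-C2 forms, and C1-C4 becomes a single bond. In kind, the step is a closure of a five-membered ring by an aryl radical at an allyl group.

What sits on the reacting atoms? C2 is a carbon of the benzene ring with no hydrogen, and it carries the unpaired electron in the reactant. Its neighbour on one side bears the amide nitrogen, and that nitrogen bears the allyl group. C4 is the inner alkene carbon, linked through a methylene group to the nitrogen, and C1 is the terminal methylene end. The same benzene ring carries a trifluoromethyl group beside the nitrogen-bearing carbon, and a cyano group as well. In the product the unpaired electron sits on C1, and C4 is a stereocentre in the new ring.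

How far apart are C4 and C2 at the transition state, and how long is the alkene bond there? The transition state has C4-C2 at 2.30 Å in the transition state and C1-C4 at 1.35 Å at the saddle.

What do the structures on either side show? They have C1-C4 at 1.32 Å in the path's first minimum and C1-C4 at 1.49 Å at the product end, alongside C4-C2 at 1.51 Å in the path's last minimum.

What is the barrier? For the energies, gas-phase free energy (low modes after Grimme, at 298 K and 1 atm) is meant, measured from the path's first minimum. Both geometries and energies are those of OrbMol v2, which is a neural network potential. The ring closure has an 8.1 kcal/mol barrier. The path started from a single starting conformer.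

And where does the step finish? The calculation places it at a reaction energy of -29.5 kcal/mol between the minima at either end. The potential approximates ωB97M-V with def2-TZVPD.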